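What has to change in `CC(=O)O[c:6]1[cH:5][cH:3][c:2]([O:12][CH2:11][CH:9]=[CH2:13])[cH:10][cH:7]1` to reach `CC(=O)O[C:6]1=[CH:5][C@H:3]([CH2:13][CH:9]=[CH2:11])[C:2](=[O:12])[CH:10]=[CH:7]1`? One bond forms, C3-C13, between a ring carbon next to the ether carbon C2 and the terminal methylene of the allyl group. One bond breaks, O12-C11, the link between the ether oxygen and its methylene. Around these two the drawn structures are redrawn. C2-O12 rises to a double bond, and C11-C9 rises to a double bond, while C9-C13 drops to a single bond. C3 ends as a carbon with four single bonds, carrying the allyl group and one hydrogen, so the six-membered carbon ring of the product is drawn as a dienone. The acetate on C6 keeps all its bonds.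

What shape do the reacting atoms take at the saddle point? The optimised structure there is a chair, found with B3LYP-D3(BJ)/def2-SVP in the gas phase.

Before any height is quoted, a sceptic asks what is being counted, and from where: barriers are counted from the reactant at its lowest located minimum; unless something else is named they are given in electronic energy, in the gas phase, at B3LYP-D3(BJ)/def2-SVP. How high is the saddle point, then? The geometry's own level yields a barrier of 33.2 kcal/mol in electronic energy above the reactant at its lowest located minimum at B3LYP-D3(BJ)/def2-SVP in the gas phase. And where does the dienone lie? The same treatment finds a reaction energy of 9.7 kcal/mol in electronic energy between the separate, relaxed molecules of the two sides at B3LYP-D3(BJ)/def2-SVP in the gas phase.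

How much of that barrier belongs to the molecule and how much to the level chosen? That can only be asked level by level, on the same geometries throughout. Take first the same basis set with another functional: in electronic energy in the gas phase, the change from B3LYP-D3(BJ)/def2-SVP to PBE0-D3(BJ)/def2-SVP//B3LYP-D3(BJ)/def2-SVP raises the barrier, counted from the reactant at its lowest located minimum, by 3.2 kcal/mol. The result is a barrier of 36.3 kcal/mol in electronic energy above the reactant at its lowest located minimum at PBE0-D3(BJ)/def2-SVP//B3LYP-D3(BJ)/def2-SVP in the gas phase. What does the triple-zeta basis set give with that functional? Here in electronic energy in the gas phase, the change from B3LYP-D3(BJ)/def2-SVP to PBE0-D3(BJ)/def2-TZVP//B3LYP-D3(BJ)/def2-SVP raises the barrier, counted from the reactant at its lowest located minimum, by 1.3 kcal/mol, and the saddle point stands at a barrier of 34.4 kcal/mol in electronic energy above the reactant at its lowest located minimum at PBE0-D3(BJ)/def2-TZVP//B3LYP-D3(BJ)/def2-SVP in the gas phase. Next, in electronic energy in the gas phase, the change from B3LYP-D3(BJ)/def2-SVP to M06-2X/6-311+G(d,p)//B3LYP-D3(BJ)/def2-SVP raises the barrier, counted from the reactant at its lowest located minimum, by 5.5 kcal/mol. On those geometries the calculation has a barrier of 38.7 kcal/mol in electronic energy above the reactant at its lowest located minimum at M06-2X/6-311+G(d,p)//B3LYP-D3(BJ)/def2-SVP in the gas phase, beside a reaction energy of 10.3 kcal/mol in electronic energy between the separate, relaxed molecules of the two sides at M06-2X/6-311+G(d,p)//B3LYP-D3(BJ)/def2-SVP in the gas phase. One level remains to be asked: in electronic energy in the gas phase, the change from B3LYP-D3(BJ)/def2-SVP to ωB97M-V/def2-TZVP//B3LYP-D3(BJ)/def2-SVP raises the barrier, counted from the reactant at its lowest located minimum, by 5.5 kcal/mol.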